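The bonds to be made and broken are read off the labelled reaction `O=c1o[cH:4][cH:5][cH:6][c:9]1C(F)(F)F.CS[C:8]#[CH:3]>>CS[C:8]1=[CH:3][C@:9]2(C(F)(F)F)C(=O)O[C@H:4]1[CH:5]=[CH:6]2`. As drawn, from left to right, this step is a Diels-Alder reaction of a 2-pyrone with an alkyne. The first molecule, `O=c1o[cH:4][cH:5][cH:6][c:9]1C(F)(F)F`, is a six-membered ring of five carbon atoms and one oxygen atom. The ring oxygen is bonded to the carbonyl carbon and to C4, and the carbonyl carbon is bonded to C9. The atoms C4, C5, C6 and C9 make up the four-carbon chain that closes the ring, with C4 and C9 as its two ends. With the ring drawn in alternating bonds, C5-C4 and C9-C6 are double bonds and C6-C5 is a single bond. Each of C4, C5 and C6 bears one hydrogen, and C9 bears the trifluoromethyl group. The second molecule, `[CH:3]#[C:8]SC`, is a terminal alkyne: C3 bears one hydrogen, and C8 bears a sulfur atom that carries a methyl group. Two bonds form. C9-C3 joins the ring carbon with the trifluoromethyl group to the terminal alkyne carbon, and C4-C8 joins the ring carbon beside the ring oxygen to the alkyne carbon with the sulfur atom. C3-C8 goes from a triple to a double bond, C9-C6 and C5-C4 drop to single bonds, and C6-C5 rises to a double bond. The product, `CS[C:8]1=[CH:3][C@@:9]2(C(F)(F)F)[CH:6]=[CH:5][C@@H:4]1OC2=O`, is bicyclic. A new six-membered carbon ring runs through C9, C3, C8, C4, C5 and C6, and the ester link of carbonyl carbon and ring oxygen bridges C9 and C4. C9 now bears four carbon neighbours, and C4 bears the ring oxygen, C5, C8 and its hydrogen.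

Both barriers are electronic energies in the gas phase, counted from the separated molecules, on geometries from B3LYP-D3(BJ)/def2-SVP. This step's barrier is 24.8 kcal/mol at B3LYP/def2-SVP and 15.2 kcal/mol at B3LYP-D3(BJ)/def2-SVP: it moves by -9.6 kcal/mol. Its class, 163 steps computed alike, has a median of -9.9 kcal/mol for that change, with eight of ten from -11.0 kcal/mol to -8.7 kcal/mol: this step lies inside that span. Add the class's median to a barrier at B3LYP/def2-SVP: in eight of ten or more of these steps the sum lay within 1.2 kcal/mol of the barrier at B3LYP-D3(BJ)/def2-SVP; on a next step of the class allow for as much. For this step the sum is 14.9 kcal/mol and the barrier at B3LYP-D3(BJ)/def2-SVP 15.2 kcal/mol: 0.3 kcal/mol apart, within the allowance; taken as it is, the barrier at B3LYP/def2-SVP misses that at B3LYP-D3(BJ)/def2-SVP by 9.6 kcal/mol; this step is itself among the 163 steps counted.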